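What the forecaster could see were the structures and the list of changing bonds; what it could not see was any computed energy or length. The reaction as drawn is `COC[C@@H](Oc1cc(C[C@@H]2C[S@@+]([O-])C[C@H]([NH2+:7][C@@:6](Oc3ccccc3)(OC(C)(C)C)[O-:10])[C@H]2O)cc(F)c1N)C(F)(F)F.c1cc[c:9](=[O:8])[nH:4]c1>>COC[C@@H](Oc1cc(C[C@@H]2C[S@@+]([O-])C[C@H]([NH:7][C@@:6](Oc3ccccc3)(OC(C)(C)C)[OH:10])[C@H]2O)cc(F)c1N)C(F)(F)F.[OH:8][c:9]1cccc[n:4]1`. The drawing shows a proton relay by way of 2-pyridone that turns a zwitterionic tetrahedral adduct into the neutral form.

On the left stands the substrate. Its N7 bears a formal positive charge and carries H7. N7 is bonded to C6. C6 also bears O10, which has a formal negative charge, as well as a phenoxy group and a tert-butoxy group. The pyridone is a six-membered ring. In it, H4 sits on N4, and C9 carries O8 as a carbonyl oxygen. On the right, O10 carries the former H4, O8 carries the former H7, and N4 bears no hydrogen. The formal charges on N7 and O10 are gone. O10-H4 and H7-O8 form, while N7-H7 and N4-H4 break.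

The forecaster reasoned that a charge-separated adduct would be poorly stabilised in the gas phase. It reasoned that O10 should be a strong base and that N7 should be a strong acid. The forecaster thought that the two oxygens on C6 would temper that base somewhat. The forecaster judged that cancelling the two charges should be strongly favourable despite the cost of forming the hydroxy tautomer of the pyridone. It pictured a cyclic arrangement in which the nitrogen and oxygen of the pyridone would comfortably span those of the adduct. The forecaster expected little electronic reorganisation beyond the motion of two light atoms. It expected the barrier to reflect mainly the cost to the pyridone ring and the short motion of the protons. The forecaster inferred an early transition state from the favourable energy. It expected H4 to be roughly shared between N4 and O10. The forecaster expected H4 to remain slightly nearer N4 than O10 because the step should be early and the contact between H4 and O10 very strong.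

Both energies and geometries are those of OrbMol v2 (a neural network potential). Barriers start from the reactant-side minimum, as gas-phase electronic energy; at the reactant end the molecules form a single complex. The step has a barrier of 4.8 kcal/mol. The blind guess of 3.0 kcal/mol for the barrier ended up 1.8 kcal/mol too low. The step also comes with a reaction energy that comes to -3.8 kcal/mol from the first minimum to the last, where the products remain together as one complex. The barrier counts from one conformer and arrangement of the partners, and a lower one is not ruled out.

Now the proton H7. In the reactants it sits on N7, with N7-H7 of length 1.05 Å at the start of the path. In the product it sits on O8, with H7-O8 of length 0.99 Å at the product end. The saddle point has an N7-H7 separation of 1.11 Å at the saddle point and H7-O8 measuring 1.47 Å in the transition structure. Wiberg bond orders come from GFN2-xTB. The same structure carries an N7-H7 bond order of 0.68 at the saddle and an H7-O8 bond order of 0.21. For the bonds to H4 it carries an N4-H4 bond order of 0.37 and an O10-H4 bond order of 0.49. Among the heavy atoms it has a C6-O10 bond order of 1.13 and an O8-C9 bond order of 1.36.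

Now the proton H4. In the product it sits on O10, with O10-H4 of length 0.99 Å in the path's last minimum. The saddle point has an O10-H4 distance of 1.16 Å in the transition structure. The forecast of 1.31 Å for O10-H4 turned out 0.15 Å too long. In the reactants H4 sits on N4, with N4-H4 of length 1.05 Å at the path's reactant end. The saddle point has N4-H4 of length 1.34 Å in the transition structure. The guess of 1.20 Å for N4-H4 ended up 0.14 Å too short. The potential imitates ωB97M-V with def2-TZVPD. To match DFT on steps of this kind, the energy of the saddle point was lowered by three tenths of a kcal/mol. Electronic energies include no zero-point energy, and a hydrogen moves in this step.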